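Look first at what sits on the ring of `C[Si](C)(C)C[CH:7]1[CH2:4][C:8](=O)[CH2:3]1`, this cyclobutanone. C8 carries the carbonyl oxygen. C3 and C4 are methylene groups, each bonded to C8, and C7, across the ring from C8, carries the trimethylsilylmethyl group. Now write out the whole step: `C[Si](C)(C)C[C@@H:7]1[CH2:4][C:8](=O)[CH2:3]1>>C[Si](C)(C)C[CH:7]=[CH2:3].O=[C:8]=[CH2:4]`. What has to change? C4-C7 breaks and C3-C8 breaks. C4-C8 rises to a double bond, and C7-C3 rises to a double bond. On the right you find C8 with its oxygen and C4 in one small molecule, while C7 keeps the trimethylsilylmethyl group and C3 is its methylene end.

As drawn, from left to right, this step is a [2+2] cycloreversion of a cyclobutanone to a ketene and an alkene.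

So what is open? How high is the barrier of this step, and how many numbers can you quote for one and the same saddle point? Which kind of energy do you mean, and which level?

We need a starting convention. Energies are given in electronic energy at ωB97M-V/def2-TZVP//B3LYP-D3(BJ)/def2-SVP in the gas phase, unless something else is named, and a barrier is counted from the reactant at its lowest located minimum.

How high, then? On that footing the calculation arrives at a barrier of 47.6 kcal/mol in electronic energy above the reactant at its lowest located minimum at ωB97M-V/def2-TZVP//B3LYP-D3(BJ)/def2-SVP in the gas phase. Put in the zero-point energy and you have a barrier of 45.7 kcal/mol in electronic energy with zero-point energy above the reactant at its lowest located minimum at ωB97M-V/def2-TZVP//B3LYP-D3(BJ)/def2-SVP in the gas phase. And the enthalpy? For this kind of energy you get a barrier of 45.7 kcal/mol in enthalpy above the reactant at its lowest located minimum at ωB97M-V/def2-TZVP//B3LYP-D3(BJ)/def2-SVP in the gas phase. Free energy comes next, and the harmonic treatment brings a barrier of 46.5 kcal/mol in free energy (harmonic, 1 atm) above the reactant at its lowest located minimum at ωB97M-V/def2-TZVP//B3LYP-D3(BJ)/def2-SVP in the gas phase.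

What about the soft vibrations? The treatment of low modes after Grimme gives each vibration an entropy between that of a harmonic oscillator and that of a free rotor, closer to the rotor the softer the vibration, while zero-point energy and enthalpy stay harmonic. With that treatment you arrive at a barrier of 46.0 kcal/mol in free energy (low modes after Grimme, 1 atm) above the reactant at its lowest located minimum at ωB97M-V/def2-TZVP//B3LYP-D3(BJ)/def2-SVP in the gas phase.

And the standard state? Move the harmonic free energy to the other standard state and you read a barrier of 46.5 kcal/mol in free energy (harmonic, 1 M) above the reactant at its lowest located minimum at ωB97M-V/def2-TZVP//B3LYP-D3(BJ)/def2-SVP in the gas phase. The same step under the Grimme treatment gives you a barrier of 46.0 kcal/mol in free energy (low modes after Grimme, 1 M) above the reactant at its lowest located minimum at ωB97M-V/def2-TZVP//B3LYP-D3(BJ)/def2-SVP in the gas phase.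

Now keep the structures as they are and change the level. With the saddle point and the minima on both sides kept as optimised at B3LYP-D3(BJ)/def2-SVP, the barrier in electronic energy above the reactant at its lowest located minimum in the gas phase comes to 41.2 kcal/mol at B3LYP-D3(BJ)/def2-SVP, 38.3 kcal/mol at B3LYP-D3(BJ)/def2-TZVP, 48.9 kcal/mol at M06-2X/6-31G(d), 48.4 kcal/mol at ωB97X-D/6-311+G(d,p) and 47.6 kcal/mol at ωB97M-V/def2-TZVP.

What does each level do to the number from the geometry's own level? Staying with the same functional, set against B3LYP-D3(BJ)/def2-SVP, B3LYP-D3(BJ)/def2-TZVP//B3LYP-D3(BJ)/def2-SVP lowers the barrier, counted from the reactant at its lowest located minimum, by 3.0 kcal/mol, both in electronic energy in the gas phase. Turning to the next functional, set against B3LYP-D3(BJ)/def2-SVP, M06-2X/6-31G(d)//B3LYP-D3(BJ)/def2-SVP raises the barrier, counted from the reactant at its lowest located minimum, by 7.6 kcal/mol, both in electronic energy in the gas phase. And for the last of the three comparisons, set against B3LYP-D3(BJ)/def2-SVP, ωB97X-D/6-311+G(d,p)//B3LYP-D3(BJ)/def2-SVP raises the barrier, counted from the reactant at its lowest located minimum, by 7.2 kcal/mol, both in electronic energy in the gas phase.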